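`[N-:6]=[N+:1]=[O:9].CC(C)(C)OC(=O)[C:7](C)=[CH2:5]>>CC(C)(C)OC(=O)[C@@:7]1(C)[N:6]=[N:1][O:9][CH2:5]1`

`[N-:6]=[N+:1]=[O:9].C[C:7](CC#N)=[CH2:5]>>C[C@:7]1(CC#N)[N:6]=[N:1][O:9][CH2:5]1`

As drawn, from left to right, either reaction is a 1,3-dipolar cycloaddition of nitrous oxide to an alkene.

Both reactions share the same dipole, the three-atom chain of nitrous oxide, with N1 at its centre bearing the formal positive charge and N6 and O9 at its ends, N6 bearing the formal negative charge. Both alkenes also share a terminal methylene carbon, C5, doubly bonded to C7, and C7 carries a methyl group in each. Two bonds form in each reaction, O9-C5 and N6-C7, and none breaks as drawn. C5-C7 drops to a single bond, O9-N1 drops to a single bond, and N6-N1 is drawn double on both sides. The one group that is changed sits directly on C7, an atom that gains a bond. In the tert-butoxycarbonyl member, the carbonyl carbon of an ester group is bonded to C7, and the ester oxygen carries a tert-butyl group. In the cyanomethyl member, a methylene carbon is bonded to C7, and that carbon carries the cyano group, whose carbon lies two bonds from C7. Each product holds a five-membered ring running C7, N6, N1, O9, C5, with a double bond between N6 and N1. C7 is a ring carbon in each product, bearing the methyl group and the changed group.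

Gaps of 1.0 kcal/mol or less are left uncalled; both media use one set of geometries, optimised in the gas phase; the two barriers have the same kind of zero: the separated molecules; electronic energy and the level B3LYP-D3(BJ)/def2-SVP apply to every barrier here.

In the gas phase the barrier is 23.4 kcal/mol for the tert-butoxycarbonyl member and 25.1 kcal/mol for the cyanomethyl member; the tert-butoxycarbonyl member's is the lower by 1.7 kcal/mol.

In a conductor-like polarizable continuum model of toluene the calculation gives 23.8 kcal/mol for the tert-butoxycarbonyl member and 25.4 kcal/mol for the cyanomethyl member; the tert-butoxycarbonyl member's is the lower by 1.6 kcal/mol.

The barriers move by +0.4 kcal/mol for the tert-butoxycarbonyl member and by +0.3 kcal/mol for the cyanomethyl member between the gas phase and the conductor-like model of toluene: the gap (the cyanomethyl member's barrier less the tert-butoxycarbonyl member's) goes from +1.7 kcal/mol to +1.6 kcal/mol and so moves by 0.1 kcal/mol.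

For the 214 pairs counted in this class, which 201 reactions make up, a gap moves by 0.2 kcal/mol in the median where a barrier moves by 0.2 kcal/mol (sizes alone), and by 0.5 kcal/mol or less in eight pairs of ten; 120 of the pairs have a gap that is called in the gas phase: in the conductor-like model of toluene the order is kept in 114 of these, turned round in none and too close to call in 6; this pair is among those counted.

Should a further pair of this class come up, what the gap is in the gas phase serves as the estimate in the conductor-like model of toluene, and eight of ten stay within 0.5 kcal/mol of that; a single barrier moves no further here than a gap: 0.2 kcal/mol in the median against 0.2 kcal/mol; these numbers are on the change of medium alone, not on how true the continuum model is.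

The gap of this pair moves by 0.1 kcal/mol, which lies within the 0.5 kcal/mol that covers eight cases of ten; the pair's order holds: the tert-butoxycarbonyl member has the lower barrier in the gas phase and in the conductor-like model of toluene.

How often such an estimate holds was counted on some computed cases of the class; for further cases it may hold less often.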